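The bonds to be made and broken are read from the labelled reaction `CC(=O)N(C)[c:3]1[n:9][n:2][cH:4][n:8][n:11]1.[CH:5]#[CH:6]>>CC(=O)N(C)[C@:3]12[N:9]=[N:2][C@H:4]([N:8]=[N:11]1)[CH:6]=[CH:5]2`. As drawn, from left to right, this step is a Diels-Alder reaction of an azine with an alkyne. Two bonds have to be made, C3-C5 and C4-C6, and no bond has to be broken. The azine is a six-membered ring of four nitrogen and two carbon atoms, in the order C3, N9, N2, C4, N8, N11. C3 and C4 stand opposite each other in that ring. C3 bears an amide nitrogen, which carries a methyl group and an acetyl group, and C4 bears a hydrogen. The alkyne is ethyne, with one hydrogen on each of C5 and C6. The ring bonds C3-N9, C3-N11, N2-C4 and N8-C4 each drop to a single bond, N9-N2 and N11-N8 each rise to a double bond, and the triple bond C5-C6 becomes a double bond. The product is bicyclic, with C3 and C4 as bridgeheads linked by three two-atom bridges: C3 now bears C5, N9, N11 and the amide nitrogen, and C4 bears C6, N2, N8 and its hydrogen. The class here is one where two molecules meet at the saddle point; the barriers stand above the separated molecules, and B3LYP-D3(BJ)/def2-SVP, gas phase, supplied energies, geometries and harmonic frequencies. The energy that vibrations keep at absolute zero, the zero-point energy, differs between starting point and saddle point: that difference is added to the electronic barrier. +1.1 kcal/mol: that is the correction of this step, whose barrier is 14.5 kcal/mol in electronic energy and 15.6 kcal/mol with zero-point energy. Four in five of 182 counted steps of the class show a correction from +0.8 kcal/mol to +1.5 kcal/mol, median +1.1 kcal/mol; this step's correction lies inside that range. For a further step of the class: its electronic barrier plus 1.1 kcal/mol, margin 0.4 kcal/mol: enough in at least four of five counted steps. Checked on this step itself: 15.6 kcal/mol from the rule, 15.6 kcal/mol from the calculation, a distance of 0.0 kcal/mol, inside the margin.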